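Student: Can you walk me through this reaction, from the structure on the left to the structure on the right, and tell me what its path looks like?

Tutor: Gladly, and we will start with nothing but the drawing. Here it is: `COc1ccc([C@H:1]2[N:5]=[C:9](OC)[CH2:6]2)cc1>>COc1ccc(/[CH:1]=[N:5]\[C:9](OC)=[CH2:6])cc1`. On the left stands a four-membered ring. Its atoms are C1, N5, C9 and C6. C1 carries a hydrogen and a benzene ring, and that benzene ring has a methoxy group para to C1. N5 is the ring nitrogen, bonded to C1 and joined by a double bond to C9. C9 carries a second methoxy group. C6 is a ring methylene, bonded to C9 and to C1. On the right the ring is gone, and the same atoms stand in an open chain: the aryl group on C1, then N5, then C9 with its methoxy group, and C6 as a terminal methylene. Reading the two sides against each other, C6-C1 breaks. C6-C9 rises to a double bond, N5-C1 rises to a double bond, and C9-N5 drops to a single bond.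

As drawn, from left to right, this step is a four-electron ring opening of a 1-azetine.

To follow the atoms we need two conventions. For the numbers, energies are given in electronic energy at B3LYP-D3(BJ)/def2-SVP in the gas phase, unless something else is named, and a barrier is counted from the minimum at the reactant end of the path. For the bonds, by bond order is meant the Wiberg bond order in the IAO basis. Along the path the bonds change in one stage. The bond to watch is C6-C1, the one that breaks.

Where does the transition state lie? The transition state lies at 43% of the stretch of the path in which the bonds change. Judged by how far the bond changes have come, the transition state is central. Now look at C6-C1 there: 43% into the stretch of the path in which the bonds change, the electronic energy at B3LYP-D3(BJ)/def2-SVP in the gas phase stands at 36.0 kcal/mol above the minimum at the reactant end of the path; C6-C1 is 2.23 Å long (bond order 0.49).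

Where on the path is the change in C6-C1 at its midpoint? C6-C1 is half changed at 43% of the stretch of the path in which the bonds change.

How high is the barrier for this step? The climb comes out as a 36.0 kcal/mol barrier in electronic energy above the minimum at the reactant end of the path at B3LYP-D3(BJ)/def2-SVP in the gas phase, and beside it stands a 41.9 kcal/mol barrier in electronic energy above the minimum at the reactant end of the path at ωB97M-V/def2-TZVP//B3LYP-D3(BJ)/def2-SVP in the gas phase.

Stay with the same bond, C6-C1, as the path goes on toward the open chain. 97% into the stretch of the path in which the bonds change, the electronic energy at B3LYP-D3(BJ)/def2-SVP in the gas phase stands at 13.0 kcal/mol above the minimum at the reactant end of the path; C6-C1 is 2.74 Å long (bond order 0.09).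

The point at 97% of that stretch is not the path's end: its energy stands 10.1 kcal/mol above the minimum at the product end of the path. The calculation gives a reaction energy of 2.9 kcal/mol in electronic energy between the minima at the two ends of the path at B3LYP-D3(BJ)/def2-SVP in the gas phase.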